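Which bonds change when ketene and chloroketene join, and what barrier does the calculation give for that step? As drawn in `O=[C:4]=[CH2:3].O=[C:6]=[CH:1]Cl>>O=[C:4]1[CH2:3][C:6](=O)[C@@H:1]1Cl`, one chlorine and one hydrogen sit on C1, two hydrogens sit on C3, and each of C4 and C6 carries a doubly bonded oxygen. As drawn, from left to right, this step is a [2+2] cycloaddition of two ketenes to a cyclobutane-1,3-dione. One molecule, `O=[C:4]=[CH2:3]`, is ketene itself: a chain of oxygen, C4 and C3, in which the central carbon C4 is doubly bonded to both neighbours and C3 is a methylene end. The other molecule, `O=[C:6]=[CH:1]Cl`, is chloroketene, with a chain of oxygen, C6 and C1, in which the central carbon is C6 and the terminal carbon C1 bears the chlorine in place of one hydrogen. Each molecule therefore brings one central carbon and one terminal carbon to the reaction, and the terminal carbon of each bonds to the central carbon of the other. Two bonds form: C3-C6 joins the methylene end of ketene to the central carbon of chloroketene, and C4-C1 joins the central carbon of ketene to the chlorine-bearing carbon of chloroketene. C3-C4 drops to a single bond, and C1-C6 drops to a single bond. No bond breaks, and the carbon-oxygen double bonds at C4 and C6 remain as drawn. New in the product, `O=[C:4]1[CH2:3][C:6](=O)[CH:1]1Cl`, is a four-membered carbon ring with two ketone carbons, C4 and C6, linked on one side by C3, which keeps both hydrogens, and on the other by C1, which keeps its hydrogen and its chlorine. Electronic energies in the gas phase, barriers from the separated molecules; both levels on geometries from B3LYP-D3(BJ)/def2-SVP. From B3LYP/def2-SVP to B3LYP-D3(BJ)/def2-SVP this step's barrier goes from 15.3 kcal/mol to 10.2 kcal/mol: by -5.1 kcal/mol. Over 99 steps of the class, computed alike, that change has a median of -6.1 kcal/mol; its middle eight tenths run from -8.0 kcal/mol to -4.8 kcal/mol: this step lies inside that span. In eight of ten or more of these steps the class's median, added to the barrier at B3LYP/def2-SVP, gave the barrier at B3LYP-D3(BJ)/def2-SVP to within 1.9 kcal/mol: on a next step of the class computed alike allow for that much. On this step itself 15.3 kcal/mol with the median added gives 9.2 kcal/mol, 1.0 kcal/mol from the 10.2 kcal/mol at B3LYP-D3(BJ)/def2-SVP: within that allowance; without the median added the miss is 5.1 kcal/mol; this step is one of the 99 steps counted.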